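The 2-pyridyl member is drawn as `O=[C:5]([N:7]=[N+:4]=[N-:2])[C:6]1(c2ccccn2)CCC1>>[N:2]#[N:4].O=[C:5]=[N:7][C:6]1(c2ccccn2)CCC1`, and the methoxymethyl member as `COC[C:6]1([C:5](=O)[N:7]=[N+:4]=[N-:2])CCC1>>COC[C:6]1([N:7]=[C:5]=O)CCC1.[N:4]#[N:2]`. The two reactions shown share their class: either one, taken from left to right as drawn, is a Curtius rearrangement.

The single change between the two structures is the group on C6: a 2-pyridyl group in the 2-pyridyl member, a methoxymethyl group in the methoxymethyl member. In the 2-pyridyl member, C6 is bonded to the ring carbon next to the pyridine nitrogen; in the methoxymethyl member, it is bonded to a methylene carbon that bears the ether oxygen. Each left-hand side is one molecule, a cyclobutane with two groups on a single ring carbon. That carbon is C6. Besides the varied group it carries the carbonyl carbon C5, which holds an oxygen and the azide chain of N7, N4 and N2. Each right-hand side is two molecules: dinitrogen, made up of N4 and N2, and an isocyanate whose N7 stands on C6 and is joined to C5, with the oxygen on C5. The bond changes are the same in both members. C6-N7 forms, a bond absent from the left-hand side. C6-C5 and N7-N4 break. C5-N7 is drawn single on the left-hand side and double on the right-hand side; N4-N2 is drawn double on the left-hand side and triple on the right-hand side. On both sides the varied group stands directly on C6, an atom whose bonds change: beside C5 on the left-hand side, beside N7 on the right-hand side.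

One definition serves both members: right-hand side less left-hand side, taken between the separate, relaxed molecules of the two sides; the four reaction energies are electronic energies, computed at B3LYP-D3(BJ)/def2-SVP; lower means further towards the negative; at 1.0 kcal/mol or less apart, two reaction energies are too close to call; the structures of reactants and products were optimised once, in the gas phase, and both media use them. The 2-pyridyl member's reaction energy in the gas phase amounts to -46.3 kcal/mol, the methoxymethyl member's to -46.3 kcal/mol: to the tenth the two values agree, too close to call. For the reaction energy in a conductor-like polarizable continuum model of acetonitrile the calculation returns -45.0 kcal/mol for the 2-pyridyl member and -46.7 kcal/mol for the methoxymethyl member; the difference comes to 1.7 kcal/mol, and the lower value belongs to the methoxymethyl member. Subtracting the 2-pyridyl member's reaction energy from the methoxymethyl member's gives the energy of a formal exchange: the methoxymethyl member's reaction forwards, the 2-pyridyl member's backwards. Between the gas phase and the conductor-like model of acetonitrile the shifts in reaction energy are +1.3 kcal/mol for the 2-pyridyl member, -0.4 kcal/mol for the methoxymethyl member; the difference reads 0.0 kcal/mol in the gas phase and -1.7 kcal/mol in the conductor-like model of acetonitrile and so changes by 1.7 kcal/mol. The count for this class covers 297 pairs built from 203 reactions: a reaction energy shifts by 0.6 kcal/mol in the median, a difference by 0.4 kcal/mol (sizes only); eight in ten differences change by 0.9 kcal/mol at most; a lower member can be named in the gas phase in 148 pairs: in the conductor-like model of acetonitrile the same member is lower in 124, the other in none, and the call is too close in 24; the pairs counted for the class include this pair. Looking ahead to the next pair of this class, take the difference in the conductor-like model of acetonitrile to be its value in the gas phase: within 0.9 kcal/mol of that value eight times out of ten; the lower member stays the lower in 124 of 148 pairs that can be ranked; single reaction energies are shifted more, but less than twice as much: 0.6 kcal/mol against 0.4 kcal/mol in the median; agreement between the two settings is counted; the accuracy of the continuum model is a separate matter. Held against that rule, this pair's difference changes by 1.7 kcal/mol, outside the rule's 0.9 kcal/mol; in the gas phase no lower member can be named, while in the conductor-like model of acetonitrile the methoxymethyl member lies lower.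

How often such an estimate holds was counted on some computed cases of the class; for further cases it may hold less often.

On the same geometries the more reliable ωB97M-V/def2-TZVP gives gas-phase reaction energies of -55.5 kcal/mol for the 2-pyridyl member and -56.4 kcal/mol for the methoxymethyl member.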